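`C[C-:9](C)[NH+:5]=[CH2:8].C[CH:4]=[CH2:2]`

Two methyl groups sit on C9, the carbon that carries the formal negative charge. Next to it stands N5, which bears one hydrogen and the formal positive charge, and a double bond joins N5 to C8, a methylene end. The other molecule has one methyl group on C4, and a double bond joins C4 to C2, a second methylene end. The reaction as drawn is `C[C-:9](C)[NH+:5]=[CH2:8].C[CH:4]=[CH2:2]>>C[CH:4]1[CH2:2][CH2:8][NH:5][C:9]1(C)C`.

Which atoms find each other can be read across the arrow. C9-C4 forms, and C8-C2 forms. The new bonds pair the two carbons that carry methyl groups with each other, and the two methylene ends with each other. C8-N5 drops to a single bond, and C4-C2 drops to a single bond. The link between C9 and N5 is drawn single on both sides of the arrow. The drawn product has a ring of five atoms, running C9, N5, C8, C2, C4. N5 now has a hydrogen, C8 and C9 as its three neighbours, the formal charges are gone, and the methyl-bearing carbons C9 and C4 are neighbours in the ring.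

The path comes next, and it needs two conventions. For all that follows, energies are given in electronic energy at B3LYP-D3(BJ)/def2-SVP in the gas phase, unless something else is named, and a barrier is counted from the complex of the two partners. By bond order is meant the Wiberg bond order in the IAO basis.

Where on the path does the transition state lie? The transition state lies at 35% of the stretch of the path in which the bonds change, and judged by how far the bond changes have come, the transition state is early. The atoms to look at there are the two pairs that the new bonds will join, C9 with C4 and C8 with C2. 35% into the stretch of the path in which the bonds change, the electronic energy at B3LYP-D3(BJ)/def2-SVP in the gas phase stands at 5.1 kcal/mol above the complex of the two partners; C9-C4 is 2.47 Å long (bond order 0.25), C8-C2 is 2.46 Å long (0.28).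

How high is this saddle point? The calculation puts it at a 5.1 kcal/mol barrier in electronic energy above the complex of the two partners at B3LYP-D3(BJ)/def2-SVP in the gas phase. On the same geometry, the second method gives a 6.3 kcal/mol barrier in electronic energy above the complex of the two partners at ωB97M-V/def2-TZVP//B3LYP-D3(BJ)/def2-SVP in the gas phase.

Do the two new bonds change together, or one after the other? At the transition state, C8-C2 and C9-C4 are about equally far along. Taken bond by bond along the stretch, C9-C4 is half changed at 54% of the stretch of the path in which the bonds change. For the other new bond, C8-C2 is half changed at 51% of that stretch.

How many stages does the path have? The path runs in one stage.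

The same two pairs of atoms are worth one more look, now in the closing part of the stretch, along with the energy there. 96% into the stretch of the path in which the bonds change, the electronic energy at B3LYP-D3(BJ)/def2-SVP in the gas phase stands at 44.0 kcal/mol below the complex of the two partners; C9-C4 is 1.80 Å long (bond order 0.87), C8-C2 is 1.68 Å long (0.94).

The point at 96% of that stretch is not the path's end: its energy stands 14.2 kcal/mol above the minimum at the product end of the path. The step as a whole has a -58.2 kcal/mol reaction energy in electronic energy between the minima at the two ends of the path at B3LYP-D3(BJ)/def2-SVP in the gas phase.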